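`COC[C:6]([CH2:5][CH2:7][CH:8]=[CH2:1])=[CH2:2]`

Bonds to track: C1-C2 forms, C7-C5 breaks. That is one new bond and one lost bond, and the pi bonds have to move round to make room. In the drawn structures C8-C7 rises to a double bond and C5-C6 rises to a double bond, while C1-C8 drops to a single bond and C6-C2 drops to a single bond.

Reactant with labels: `COC[C:6]([CH2:5][CH2:7][CH:8]=[CH2:1])=[CH2:2]`. Product with labels: `COC[C:6](=[CH2:5])[CH2:2][CH2:1][CH:8]=[CH2:7]`. Strip the labels and both are `C=CCCC(=C)COC`, so the molecule rearranges into itself; only the labels tell the two sides apart. The methoxymethyl group hangs on C6 throughout and takes no part in the bond changes.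

At the saddle point the reacting atoms C1, C2, C6, C5, C7 and C8 form a ring of six atoms, and its shape is a boat. The saddle point and the minima on both sides were optimised at B3LYP-D3(BJ)/def2-SVP in the gas phase; every other level below is a single point on those geometries.

Note to self on conventions: unless something else is named, an energy here is an electronic energy at B3LYP-D3(BJ)/def2-SVP in the gas phase, and a barrier is counted from the reactant at its lowest located minimum.

How high is the climb to this boat saddle point? The optimisation level itself yields a barrier in electronic energy above the reactant at its lowest located minimum at B3LYP-D3(BJ)/def2-SVP in the gas phase that comes to 38.4 kcal/mol. And the energy across the step, given that both sides are the same molecule? Here the calculation finds a reaction energy of 0.0 kcal/mol in electronic energy between the separate, relaxed molecules of the two sides at B3LYP-D3(BJ)/def2-SVP in the gas phase.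

What do the other levels make of the same saddle point? Taking them one name after another, the Minnesota one comes next, with a barrier in electronic energy above the reactant at its lowest located minimum at M06-2X/6-31G(d)//B3LYP-D3(BJ)/def2-SVP in the gas phase that comes to 42.9 kcal/mol. Set against the optimisation level, going from B3LYP-D3(BJ)/def2-SVP to M06-2X/6-31G(d)//B3LYP-D3(BJ)/def2-SVP, in electronic energy in the gas phase, raises the barrier, counted from the reactant at its lowest located minimum, by 4.5 kcal/mol.

Then the two range-separated single points, Pople-type basis ahead of the triple-zeta one. With the Pople-type basis the result is a barrier in electronic energy above the reactant at its lowest located minimum at ωB97X-D/6-311+G(d,p)//B3LYP-D3(BJ)/def2-SVP in the gas phase that comes to 45.2 kcal/mol. As a shift, going from B3LYP-D3(BJ)/def2-SVP to ωB97X-D/6-311+G(d,p)//B3LYP-D3(BJ)/def2-SVP, in electronic energy in the gas phase, raises the barrier, counted from the reactant at its lowest located minimum, by 6.8 kcal/mol.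

The triple-zeta single point comes out as a barrier in electronic energy above the reactant at its lowest located minimum at ωB97X-D/def2-TZVP//B3LYP-D3(BJ)/def2-SVP in the gas phase that comes to 45.3 kcal/mol. For my later comparison, going from B3LYP-D3(BJ)/def2-SVP to ωB97X-D/def2-TZVP//B3LYP-D3(BJ)/def2-SVP, in electronic energy in the gas phase, raises the barrier, counted from the reactant at its lowest located minimum, by 6.9 kcal/mol.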